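Start with what is drawn. One partner is `[CH2:3]=[CH:5][CH:6]=[O:9]`, a four-atom chain in which C3 is the free methylene end, C5 and C6 are the two middle carbons, and O9 is the aldehyde oxygen on C6. The other partner is `[CH2:4]=[CH:1]OCC`, a vinyl group whose inner carbon C1 carries the ethoxy group and whose outer carbon C4 is a plain methylene end. The product `CCO[C@H:1]1[CH2:3][CH:5]=[CH:6][O:9][CH2:4]1` is a six-membered ring with one oxygen in it, and the ethoxy group is still on C1. Two bonds form: C3-C1 is a new bond between carbons, and O9-C4 is a new bond between the aldehyde oxygen and the methylene end of the vinyl group. Inside the chain, C3-C5 drops to a single bond, C5-C6 rises to a double bond, and C6-O9 drops to a single bond. In the vinyl group, C1-C4 drops to a single bond. At the transition state the reacting atoms form a ring of six, in the exo arrangement.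

What would one expect from the structures alone? The forecaster reasoned that the ethoxy group should help C1 carry positive character while C3 would take up electron density. It reasoned that the carbon-carbon bond would therefore change before the carbon-oxygen bond, since the oxygen should become a real nucleophile only once charge has shifted. Uneven as that would be, the forecaster expected no intermediate, so a path in one stage. The forecaster judged the electronic demand of the two partners to be well matched, so it expected a moderate barrier. Since two sigma bonds would be bought with two pi bonds, the forecaster thought that the reaction should give off energy and that the transition state should come early.

Now the path itself. Two conventions are needed: barriers are counted from the complex of the two partners; unless something else is named they are given in electronic energy, in the gas phase, at B3LYP-D3(BJ)/def2-SVP, and by bond order is meant the Wiberg bond order in the IAO basis. Look at the two gaps that have to close, at the reactant end of the stretch: 3% into the stretch of the path in which the bonds change, the electronic energy at B3LYP-D3(BJ)/def2-SVP in the gas phase stands at 11.4 kcal/mol above the complex of the two partners; C3-C1 is 2.54 Å long (bond order 0.06), O9-C4 is 2.45 Å long (0.05). The next thing to ask is how high the top lies. For the climb the calculation finds a barrier in electronic energy above the complex of the two partners at B3LYP-D3(BJ)/def2-SVP in the gas phase that comes to 28.9 kcal/mol. A single-point energy on the same geometry yields a barrier in electronic energy above the complex of the two partners at ωB97M-V/def2-TZVP//B3LYP-D3(BJ)/def2-SVP in the gas phase that comes to 33.6 kcal/mol. On the height, the blind forecast of 16.0 kcal/mol for the barrier in electronic energy above the complex of the two partners at B3LYP-D3(BJ)/def2-SVP in the gas phase was 12.9 kcal/mol too low.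

Where on the stretch does that top sit? The transition state lies at 52% of the stretch of the path in which the bonds change. As to its position, the blind forecast that the transition state would be early does not hold: judged by how far the bond changes have come, the transition state is central.

Which of the two new bonds moves when? C3-C1 reaches half of its change at 53% of the stretch of the path in which the bonds change, and O9-C4 reaches half of its change at 58% of that stretch. Concerning the sequence, the blind forecast that C3-C1 would change before O9-C4 along the path stays open: the calculation does not settle it. The forecast that the path would run in one stage holds: along the path the bonds change in one stage.

What remains is the product end, where the same two distances are the thing to look at: 100% into the stretch of the path in which the bonds change, the electronic energy at B3LYP-D3(BJ)/def2-SVP in the gas phase stands at 5.0 kcal/mol below the complex of the two partners; C3-C1 is 1.61 Å long (bond order 0.94), O9-C4 is 1.58 Å long (0.88).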